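How much does the barrier of this step differ from one level of theory to another?

Start with the structures, because they tell you what has to happen: `Clc1cccc([C:6]2=[C:4](Cl)[C@@H:8]3CC[C@H:3]2[C:1]3=[O:9])c1>>[O+:9]#[C-:1].Clc1cccc([C:6]2=[CH:3]CC[CH:8]=[C:4]2Cl)c1`. In the reactant, C1 carries O9 as a ketone and is bonded to two ring carbons, C3 and C8, each of which bears one hydrogen. C3 is bonded to C6, which bears the chlorophenyl group, and C8 is bonded to C4, which bears a chlorine atom. C4 and C6 are joined by a double bond, and two methylene groups link C3 and C8 on the other side.

Now compare the two sides of the arrow. C8-C1 and C3-C1 break, and C1 leaves with O9 as carbon monoxide. C8-C4 and C6-C3 each rise to a double bond and C1-O9 rises to a triple bond, while C4-C6 drops to a single bond. What remains is a six-membered ring carrying both substituents.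

The step drawn here, read from left to right, is a cheletropic loss of carbon monoxide from a cyclic ketone to a diene.

The saddle point and the minima on both sides were optimised at B3LYP-D3(BJ)/def2-SVP, and each other level here is a single point on those geometries. How high is the barrier, and what becomes of that number at the other levels? What follows is electronic energy at B3LYP-D3(BJ)/def2-SVP in the gas phase wherever nothing else is named, with each barrier counted from the reactant at its lowest located minimum.

Let us take the shifts one at a time. First, at B3LYP-D3(BJ)/def2-SVP, in electronic energy, the D3(BJ) dispersion term moves the barrier, counted from the reactant at its lowest located minimum, by 0.9 kcal/mol, which counts as about the same. Second, set against B3LYP-D3(BJ)/def2-SVP, B3LYP/6-31G(d)//B3LYP-D3(BJ)/def2-SVP moves the barrier, counted from the reactant at its lowest located minimum, by 0.7 kcal/mol, which counts as about the same, both in electronic energy in the gas phase. Third, set against B3LYP-D3(BJ)/def2-SVP, M06-2X/6-31G(d)//B3LYP-D3(BJ)/def2-SVP moves the barrier, counted from the reactant at its lowest located minimum, by 1.0 kcal/mol, which counts as about the same, both in electronic energy in the gas phase.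

Now for the barriers themselves, in the same order. The calculation gives the step a barrier in electronic energy above the reactant at its lowest located minimum at B3LYP-D3(BJ)/def2-SVP in the gas phase that comes to 36.5 kcal/mol. Next comes a barrier in electronic energy above the reactant at its lowest located minimum at B3LYP/def2-SVP//B3LYP-D3(BJ)/def2-SVP in the gas phase that comes to 37.4 kcal/mol. Then there is a barrier in electronic energy above the reactant at its lowest located minimum at B3LYP/6-31G(d)//B3LYP-D3(BJ)/def2-SVP in the gas phase that comes to 35.8 kcal/mol. The last of the four is a barrier in electronic energy above the reactant at its lowest located minimum at M06-2X/6-31G(d)//B3LYP-D3(BJ)/def2-SVP in the gas phase that comes to 37.5 kcal/mol.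

One more question remains: how do the two sides of the step lie relative to each other, once carbon monoxide and the diene stand apart? The calculation gives the step a reaction energy in electronic energy between the separate, relaxed molecules of the two sides at B3LYP-D3(BJ)/def2-SVP in the gas phase that comes to 13.6 kcal/mol. Next comes a reaction energy in electronic energy between the separate, relaxed molecules of the two sides at B3LYP/def2-SVP//B3LYP-D3(BJ)/def2-SVP in the gas phase that comes to 9.4 kcal/mol. Then there is a reaction energy in electronic energy between the separate, relaxed molecules of the two sides at B3LYP/6-31G(d)//B3LYP-D3(BJ)/def2-SVP in the gas phase that comes to 9.1 kcal/mol. The last of the four is a reaction energy in electronic energy between the separate, relaxed molecules of the two sides at M06-2X/6-31G(d)//B3LYP-D3(BJ)/def2-SVP in the gas phase that comes to 11.5 kcal/mol.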